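Before any calculation, look at what sits on the reacting atoms. In `C/[N+:7]([CH2-:9])=[CH:5]/[C:2](C)=[O:3]` the nitrogen N7 carries a methyl group and stands between two carbon ends. C5 is joined to N7 by the drawn double bond and bears an acetyl group, with C2 as its carbonyl carbon and O3 as its oxygen. C9 is a bare methylene end with the negative formal charge, while N7 holds the positive one. In `c1cc([C:10]#[CH:4])co1` the triple bond joins C4, which carries a hydrogen, to C10, which carries the furyl ring.

Both carbon ends of the nitrogen unit must bond to the alkyne, and two pairings exist. Two bonds form on each path. On the path named substituted carbon at unsubstituted carbon, C5-C4 and C9-C10 form: `C/[N+:7]([CH2-:9])=[CH:5]/[C:2](C)=[O:3].c1cc([C:10]#[CH:4])co1>>C[N:7]1[CH2:9][C:10](c2ccoc2)=[CH:4][C@@H:5]1[C:2](C)=[O:3]`. That puts the acetyl-bearing C5 next to C4, and the furyl-bearing C10 next to the methylene carbon C9. On the path named substituted carbon at substituted carbon, C5-C10 and C9-C4 form: `C/[N+:7]([CH2-:9])=[CH:5]/[C:2](C)=O.c1cc([C:10]#[CH:4])co1>>C[N:7]1[CH2:9][CH:4]=[C:10](c2ccoc2)[C@H:5]1[C:2](C)=O`. Here acetyl and furyl end up on neighbouring ring carbons, C5 and C10. In both products as drawn the ring has five members and holds one nitrogen and one double bond.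

From these structures the forecaster reasoned that C9 should be the more nucleophilic end, with the acetyl group pulling charge away from C5. The forecaster argued that C4 should be the more electrophilic alkyne carbon, and that any charge building up on C10 should spread into the furyl ring. The forecaster thought that C9 meeting C4 would be the better match of ends, and that C9 meeting C10 would be the poorer one. The forecaster judged that acetyl and furyl on neighbouring carbons would narrow this preference and would leave it standing. The forecaster expected that the substituted carbon at substituted carbon path would have the lower barrier.

Here the level is ωB97M-V/def2-TZVP//B3LYP-D3(BJ)/def2-SVP in the gas phase, energies are told in electronic energy and a barrier is measured from the separated molecules, save where something else is named. The blind forecast that the substituted carbon at substituted carbon path would have the lower barrier does not hold: the barrier in electronic energy above the separated molecules at ωB97M-V/def2-TZVP//B3LYP-D3(BJ)/def2-SVP in the gas phase on the substituted carbon at substituted carbon path, 5.9 kcal/mol, and that on the substituted carbon at unsubstituted carbon path, 6.9 kcal/mol, are about the same.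

Put side by side, the barrier in electronic energy above the separated molecules at ωB97M-V/def2-TZVP//B3LYP-D3(BJ)/def2-SVP in the gas phase of the substituted carbon at unsubstituted carbon path and that of the substituted carbon at substituted carbon path lie 1.0 kcal/mol apart, which counts as about the same. As for naming one of the two, the substituted carbon at substituted carbon path and the substituted carbon at unsubstituted carbon path lie too close to name a winner.

The next place to look is the transition states themselves. Both are s-cis, with the oxygen of the carbonyl group on C5 on the same side of its bond to C5 as the double bond C5-N7. A note on terms comes in here: by bond order is meant the Wiberg bond order in the IAO basis, by charge the IAO charge, at B3LYP-D3(BJ)/def2-SVP. Along the reaction coordinate, the transition state is early in both paths.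

Start with the pairing of C5 to C4 and C9 to C10: C5-C4 stands at 23% of its change in bond order at the transition state of the substituted carbon at unsubstituted carbon path, and C9-C10 stands at 26% of its change in bond order. Read against each other, C9-C10 and C5-C4 are about equally far along at the transition state of the substituted carbon at unsubstituted carbon path. In the other pairing, of C5 with C10 and C9 with C4, C5-C10 stands at 13% of its change in bond order at the transition state of the substituted carbon at substituted carbon path, and C9-C4 stands at 32% of its change in bond order. Read the same way, at the transition state of the substituted carbon at substituted carbon path, C5-C10 is less advanced than C9-C4.

The charges on the reacting carbons can be set side by side as well. At the acetyl-bearing end, the charge on C5 at the transition state of the substituted carbon at substituted carbon path, -0.21 e, is more negative than that at the transition state of the substituted carbon at unsubstituted carbon path, -0.18 e. At the methylene end, the charge on C9 at the transition state of the substituted carbon at substituted carbon path, -0.20 e, and that at the transition state of the substituted carbon at unsubstituted carbon path, -0.21 e, are about the same. Out on the alkyne, the calculation has -0.23 e on C4 at the transition state of the substituted carbon at unsubstituted carbon path and -0.07 e on C10. The two alkyne carbons of the other pairing carry -0.23 e on C4 at the transition state of the substituted carbon at substituted carbon path and -0.04 e on C10.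

At the product end of each path, the reaction energy in electronic energy between the separate, relaxed molecules of the two sides at ωB97M-V/def2-TZVP//B3LYP-D3(BJ)/def2-SVP in the gas phase on the substituted carbon at substituted carbon path, -73.1 kcal/mol, and that on the substituted carbon at unsubstituted carbon path, -72.3 kcal/mol, are about the same. The two barriers also have a second reading: the barrier in electronic energy above the separated molecules at B3LYP-D3(BJ)/def2-SVP in the gas phase on the substituted carbon at unsubstituted carbon path, 4.0 kcal/mol, is higher than that on the substituted carbon at substituted carbon path, 0.9 kcal/mol.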